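Both members start from a five-membered ring. In `O=[c:8]1[nH][cH:1][cH:3][o:5]1` the ring oxygen O5 is bonded to the carbonyl carbon C8 and to C3, and C3 is joined to C1, which bears a hydrogen and sits next to the ring nitrogen. The second member, `N[c:1]1[nH][c:8](=O)[o:5][cH:3]1`, is the same ring with an amino group on C1 in place of that hydrogen.

What has to happen can be read from the products `O=[C:8]1N[C@H:1]1[CH:3]=[O:5]` and `N[C@:1]1([CH:3]=[O:5])N[C:8]1=O`. C8-C1 forms, C8-O5 breaks, and O5 ends as the oxygen of a formyl group whose carbon is C3. A three-membered ring of C1, C8 and nitrogen remains. The varied group therefore stands directly on an atom that receives a new bond.

What would such a group do there? The forecaster reasoned that C1 gives up pi density to make the new bond. It reasoned that C1 would carry partial positive character on the way. An amino lone pair should feed into that centre and stabilise the transition state. The forecaster thought the same group would help the flat reactant to a weaker degree. It therefore expected the amino member to react more easily, and the margin should be moderate.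

Now the energies, with their convention: unless something else is named, an energy here is an electronic energy at ωB97M-V/def2-TZVP on geometries from B3LYP-D3(BJ)/def2-SVP in the gas phase, and a barrier is counted from the minimum at the reactant end of the path. On the order of the two barriers, the blind forecast that the amino member would have the lower barrier does not hold: the barrier in electronic energy above the minimum at the reactant end of the path at ωB97M-V/def2-TZVP//B3LYP-D3(BJ)/def2-SVP in the gas phase for the amino member, 64.9 kcal/mol, is higher than that for the hydrogen member, 63.0 kcal/mol. The blind forecast of 4.0 kcal/mol for the gap by which the amino member would lie below the other, both barriers taken in electronic energy above the minimum at the reactant end of the path at ωB97M-V/def2-TZVP//B3LYP-D3(BJ)/def2-SVP in the gas phase, came out 5.9 kcal/mol too large. From one member to the other, the barrier in electronic energy above the minimum at the reactant end of the path at ωB97M-V/def2-TZVP//B3LYP-D3(BJ)/def2-SVP in the gas phase of the amino member lies 1.9 kcal/mol above that of the hydrogen member.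

How do the two transition states look? In each the reacting atoms form a ring of four atoms. A word on the measure: bond orders are Wiberg bond orders in the IAO basis, at B3LYP-D3(BJ)/def2-SVP.

The amino group stands on C1, and the bond to ask about is the new one at that atom. In the calculation C8-C1 has made 19% of its change in bond order at the transition state of the hydrogen member, while C1-C8 has made 14% of its change in bond order at the transition state of the amino member.

Next comes the breaking bond at the ring oxygen. Here the share of its change in bond order that C8-O5 has made at the transition state of the hydrogen member, 90%, and the share of its change in bond order that O5-C8 has made at the transition state of the amino member, 92%, are about the same.

Which bond is further along within each member? C8-O5 is further along than C8-C1 at the transition state of the hydrogen member, and at the transition state of the amino member, O5-C8 is further along than C1-C8.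

How evenly do the bonds change? The computed measure says that the synchronicity at the transition state of the hydrogen member, 0.35, is larger than that at the transition state of the amino member, 0.27. As for the mean, the mean share of their change in bond order that the two forming and breaking bonds have made at the transition state of the hydrogen member, 55%, and that at the transition state of the amino member, 53%, are about the same, and the transition state is central in both members.

Where does the step end? At the product side, the reaction energy in electronic energy between the minima at the two ends of the path at ωB97M-V/def2-TZVP//B3LYP-D3(BJ)/def2-SVP in the gas phase for the hydrogen member, 42.5 kcal/mol, and that for the amino member, 43.3 kcal/mol, are about the same.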